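Start with the drawing, `CCO[C@@H:7]1[C:1](=O)[CH:2]=[C:8]1OC>>CCO/[CH:7]=[C:8](\OC)[CH:2]=[C:1]=O`. The left-hand molecule has a four-membered ring of C1, C2, C8 and C7. C7 carries an ethoxy group and one hydrogen, and it is joined to C1, the carbonyl carbon. C8 carries a methoxy group and is double-bonded to C2, which has one hydrogen. The ethoxy and methoxy groups therefore stand on neighbouring ring carbons, C7 and C8.

The bond that has to go is C1-C7, the ring bond between the carbonyl carbon and the carbon with the ethoxy group. On the right the ring is open: C1-C2 rises to a double bond, C8-C7 rises to a double bond, and C2-C8 drops to a single bond. Nothing from outside takes part.

The step drawn here, read from left to right, is an electrocyclic ring opening of a cyclobutenone to a vinylketene.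

That leaves some plain questions. How far has C1-C7 stretched at the top of the path? Have the neighbouring bonds moved with it? Does charge build up at either end of the breaking bond?

The optimised structures have C1-C7 measuring 1.58 Å at the reactant end of the path and C1-C7 measuring 2.15 Å at the transition state. For what comes next, by bond order is meant the Wiberg bond order in the IAO basis, by charge the IAO charge, at B3LYP-D3(BJ)/def2-SVP. The stretched ring bond has a bond order of 0.37 for C1-C7 at the transition state. C1-C7 stands at 61% of its change in bond order. Around it the calculation shows a bond order of 1.41 for C1-C2, a bond order of 1.28 for C8-C7 and a bond order of 1.26 for C2-C8.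

On the charge question, C1 carries a charge of 0.34 e on C1 at the reactant end of the path and then a charge of 0.37 e on C1 at the transition state. C7 has a charge of 0.01 e on C7 at the reactant end of the path and then a charge of -0.08 e on C7 at the transition state.

So where does this point lie between the two ends, and does the path run through any intermediate stage? The transition state is late, and along the path the bonds change in one stage.

Now the cost of getting there. Unless something else is named, an energy here is an electronic energy at ωB97M-V/def2-TZVP on geometries from B3LYP-D3(BJ)/def2-SVP in the gas phase and a barrier is counted from the minimum at the reactant end of the path. For the height of the climb, the barrier in electronic energy above the minimum at the reactant end of the path in the gas phase, always with the saddle point and the minima on both sides as optimised at B3LYP-D3(BJ)/def2-SVP, comes to 21.2 kcal/mol at B3LYP-D3(BJ)/def2-SVP, 21.9 kcal/mol at B3LYP/6-31G(d), 23.2 kcal/mol at M06-2X/def2-TZVP, 25.0 kcal/mol at ωB97X-D/6-311+G(d,p) and 24.3 kcal/mol at ωB97M-V/def2-TZVP.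

What happens once the molecule has a solvent around it? For toluene, at B3LYP-D3(BJ)/def2-SVP, in electronic energy, the SMD (solvation model based on density) continuum model of toluene in place of the gas phase raises the barrier, counted from the reactant at its lowest located minimum, by 1.5 kcal/mol. For acetonitrile, at B3LYP-D3(BJ)/def2-SVP, in electronic energy, the SMD (solvation model based on density) continuum model of acetonitrile in place of the gas phase raises the barrier, counted from the reactant at its lowest located minimum, by 2.5 kcal/mol.

The last question is where the step ends. The open chain closes the step with a reaction energy that comes to 7.5 kcal/mol between the minima at the two ends of the path, in electronic energy at ωB97M-V/def2-TZVP//B3LYP-D3(BJ)/def2-SVP in the gas phase.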